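`c1coc([CH2:7][OH:3])n1.COC[CH:5]=[O:4]>>c1coc([CH:7]=[O:3])n1.COC[CH2:5][OH:4]`

`c1coc([CH2:7][OH:3])n1.C1CC1[CH:5]=[O:4]>>c1coc([CH:7]=[O:3])n1.C1CC1[CH2:5][OH:4]`

Taken from left to right as drawn, the one reaction is an uncatalysed transfer of two hydrogens from an alcohol to a carbonyl group and so is the other.

The methoxymethyl member and the cyclopropyl member share their alcohol on the left-hand side, `[OH:3][CH2:7]c1ncco1`, with H7 on C7 and H3 on O3, and their aldehyde on the right-hand side, `[O:3]=[CH:7]c1ncco1`, in which C7 is the carbonyl carbon and O3 the carbonyl oxygen. The other molecule on the left-hand side is an aldehyde with C5 as carbonyl carbon and O4 as carbonyl oxygen, `COC[CH:5]=[O:4]` in the methoxymethyl member and `[O:4]=[CH:5]C1CC1` in the cyclopropyl member. The other molecule on the right-hand side is a primary alcohol, `COC[CH2:5][OH:4]` in the methoxymethyl member and `[OH:4][CH2:5]C1CC1` in the cyclopropyl member, with the former H7 on C5 and the former H3 on O4. In both members the right-hand side has the new bonds H7-C5 and H3-O4, and H7-C7 and O3-H3 are gone. C7-O3 rises to a double bond, and C5-O4 drops to a single bond. The one group changed from member to member is the group on C5, methoxymethyl or cyclopropyl. On both sides it stands directly on C5, an atom whose bonds change, in the molecule that does not hold C7 and O3.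

Neither the kind of energy nor the medium changes: each number is an electronic reaction energy in the gas phase; the four numbers rest on the structures optimised at B3LYP-D3(BJ)/def2-SVP; right-hand side less left-hand side, taken between the separate, relaxed molecules of the two sides: that is either member's reaction energy; reaction energies are ranked with their signs, the more negative being the lower, and not ranked at 1.0 kcal/mol or less apart.

For the reaction energy at B3LYP-D3(BJ)/def2-SVP the calculation returns -3.0 kcal/mol for the methoxymethyl member and 4.5 kcal/mol for the cyclopropyl member: the methoxymethyl member is lower in reaction energy by 7.5 kcal/mol.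

At B3LYP-D3(BJ)/def2-TZVP, -2.8 kcal/mol is computed as the reaction energy of the methoxymethyl member, 4.1 kcal/mol as that of the cyclopropyl member: a difference of 6.9 kcal/mol, and the methoxymethyl member lies lower.

Run the cyclopropyl member's reaction forwards and the methoxymethyl member's backwards, on paper: the energy of that exchange is the cyclopropyl member's reaction energy less the methoxymethyl member's.

The step from B3LYP-D3(BJ)/def2-SVP to B3LYP-D3(BJ)/def2-TZVP changes the reaction energy of the methoxymethyl member by +0.2 kcal/mol and that of the cyclopropyl member by -0.4 kcal/mol; the difference was +7.5 kcal/mol and becomes +6.9 kcal/mol: a change of 0.6 kcal/mol.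

From 225 reactions of this class 249 pairs were formed and counted: this change of level shifts a reaction energy by 1.0 kcal/mol and the difference within a pair by 0.4 kcal/mol, median sizes; in eight pairs out of ten the difference changes by at most 0.8 kcal/mol; a lower member is named at B3LYP-D3(BJ)/def2-SVP in 157 pairs; at B3LYP-D3(BJ)/def2-TZVP that member stays lower in 146, gives way in none, and the call is too close in 11; this pair is part of that count.

If the pair is a new one of this class, take the difference as it stands at B3LYP-D3(BJ)/def2-SVP and use that value at B3LYP-D3(BJ)/def2-TZVP: eight pairs out of ten stay within 0.8 kcal/mol; the ranking is kept in 146 of 157 ranked pairs; single reaction energies are shifted at least twice as much, 1.0 kcal/mol against 0.4 kcal/mol in the median; the 0.8 kcal/mol reflects how the differences scatter, not how accurate either level is.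

The rule, applied to this pair, misses by 0.6 kcal/mol, within the 0.8 kcal/mol allowed; at B3LYP-D3(BJ)/def2-SVP as at B3LYP-D3(BJ)/def2-TZVP, the lower reaction energy belongs to the methoxymethyl member.

How often such an estimate holds was counted on some computed cases of the class; for further cases it may hold less often.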